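In `FC(F)[C:2]#[N+:6][S-:3].[CH2:7]=[O:4]>>FC(F)[C:2]1=[N:6][S:3][O:4][CH2:7]1`, a difluoromethyl group sits on C2, the carbon end of the nitrile sulfide; S3 at the other end carries the formal negative charge, and N6 between them carries the formal positive charge. The partner is formaldehyde, with C7 as its methylene end and O4 as its carbonyl oxygen. The step drawn here, read from left to right, is a 1,3-dipolar cycloaddition of a nitrile sulfide to a carbonyl group. This way round is one of two ways in which these two partners could add; calculation alone does not settle which way such partners take in an experiment. The left side holds two separate molecules: the nitrile sulfide, with C2-N6 drawn as a triple bond, and formaldehyde, with C7-O4 drawn as a double bond. The right side holds one molecule, a five-membered ring. Two bonds form and none breaks. C2-C7 is a new bond between the nitrile sulfide's carbon and the methylene carbon, and S3-O4 is a new bond between sulfur and the carbonyl oxygen. C7-O4 drops to a single bond, and C2-N6 is drawn as a double bond in the ring. The formal charges on N6 and S3 are gone in the product. Geometries, harmonic frequencies and energies are all computed at B3LYP-D3(BJ)/def2-SVP in the gas phase; in this class two molecules become one; the two reaction energies told here are taken between the separate, relaxed molecules of the two sides, as the product side's energy less the reactant side's; free energies are for ideal gases at 298.15 K, each species at 1 atm. The electronic reaction energy of this step, -27.3 kcal/mol, becomes -10.6 kcal/mol in free energy: the correction amounts to +16.7 kcal/mol. The entropy term alone comes to +13.9 kcal/mol: the product is one molecule where two moved and turned freely, and that motion is now vibration; zero-point energy and thermal enthalpy make up the other +2.8 kcal/mol of the correction. Whatever the class, over 22,021 computed steps in which two molecules become one, the largest with 28 non-hydrogen atoms, the median correction is +18.1 kcal/mol, four in five from +16.1 kcal/mol to +19.7 kcal/mol; where no class is known, add 18.1 kcal/mol to the electronic reaction energy and keep a margin of 2.0 kcal/mol. That count is mostly of cycloadditions, though, and a whole class of any kind can lie outside its margin, often at about 15 kcal/mol. Among 63 counted steps of this class the median correction is +17.1 kcal/mol; +15.7 kcal/mol to +18.1 kcal/mol holds four in five; the step told here stands inside that range. The class's rule gives a further step's reaction energy in free energy as its electronic reaction energy plus 17.1 kcal/mol, give or take 1.4 kcal/mol (how far that range reaches from its median); neither margin says how accurate a reaction energy is at this level: each measures the spread of the correction. On this step, by the count of molecules alone, -27.3 kcal/mol plus 18.1 kcal/mol gives -9.2 kcal/mol, 1.4 kcal/mol from the computed -10.6 kcal/mol: inside the count's margin of 2.0 kcal/mol. By the class's rule the estimate is -27.3 kcal/mol plus 17.1 kcal/mol, or -10.2 kcal/mol: a gap of 0.4 kcal/mol to the computed -10.6 kcal/mol, inside that rule's margin of 1.4 kcal/mol; here the class's rule comes nearer. B3LYP-D3(BJ)/def2-SVP puts this step's electronic reaction energy too high: on the same geometries ωB97M-V/def2-TZVP gives -39.3 kcal/mol.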